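Which bonds have to be made and broken in `C[C:1]#[N+:7][CH-:9]/[C:2](C)=[N:6]/c1ccc(F)cc1>>C[c:1]1[n:7][cH:9][c:2](C)[n:6]1-c1ccc(F)cc1`, and how high is the barrier of this step?

The step drawn here, read from left to right, is a ring closure of a C-imidoyl nitrile ylide to an imidazole.

One bond has to be made, C1-N6, and no bond is broken outright; the remaining changes are changes of bond order. C1-N7 is a triple bond as drawn and drops to a double bond. C2-N6 is a double bond as drawn and drops to a single bond. C9-C2 is a single bond as drawn and rises to a double bond.

The reactant is an open chain whose five reacting atoms run C1, N7, C9, C2, N6. C1, at one end, bears a methyl group. N7 carries a formal positive charge and has two neighbours, C1 and C9. C9 carries a formal negative charge and bears one hydrogen. C2 bears a second methyl group and stands between C9 and N6. N6, at the other end, bears a para-fluorophenyl group, and no bond of that aryl ring changes in the step.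

In the product, the new C1-N6 bond closes a five-membered imidazole ring made up of the five reacting atoms, and the formal charges on N7 and C9 are gone. C1 now bears its methyl group between two ring nitrogens, N6 bears the aryl group between C1 and C2, and N7 bears no substituent.

Barriers from the reactant at its lowest located minimum, in electronic energy, in the gas phase, on geometries optimised at B3LYP-D3(BJ)/def2-SVP.

Between M06-2X/def2-TZVP and ωB97M-V/def2-TZVP this step's barrier moves by -1.3 kcal/mol: from 2.4 kcal/mol to 1.1 kcal/mol.

Of its class 40 steps are computed alike: for them that move has a median of -1.4 kcal/mol, and eight of ten lie between -1.9 kcal/mol and +1.0 kcal/mol: this step lies inside that span.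

For a next step of this class computed alike: add the class's median to the barrier at M06-2X/def2-TZVP and allow for 2.4 kcal/mol: in eight of ten or more of these steps the sum lay that near the barrier at ωB97M-V/def2-TZVP.

For this step too the sum came within the allowance: 1.0 kcal/mol, 0.1 kcal/mol from its barrier at ωB97M-V/def2-TZVP; without the median added the miss is 1.3 kcal/mol; this step is itself among the 40 steps counted.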